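Which bonds does the step `C[Si](C)(C)c1ccc(-[c:7]2[n:5][n:9][n:3](C)[n:1]2)o1>>C[Si](C)(C)c1ccc([C:7]#[N+:1][N-:3]C)o1.[N:9]#[N:5]` break, and what stands at each of its reacting atoms? As drawn, from left to right, this step is a loss of dinitrogen from a 2-substituted tetrazole to a nitrile imine.

C7 carries the furan ring, bonded through the ring carbon next to the furan oxygen, and the other carbon next to that oxygen carries the trimethylsilyl group. N3 carries the methyl group. N1, N5 and N9 carry no substituent.

The reactant `C[n:3]1[n:9][n:5][c:7](-c2ccc([Si](C)(C)C)o2)[n:1]1` is one neutral molecule, and its tetrazole ring has five atoms, one carbon and four nitrogens. Going round from C7, the ring atoms are N5, N9, N3 and N1, and N1 is bonded back to C7.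

Two bonds break, C7-N5 and N3-N9, and both lie in the ring. No bond joins a pair of atoms that were apart in the reactant. The ring opens, and the product side holds two separate molecules.

One of them is dinitrogen, `[N:9]#[N:5]`, made up of N5 and N9 with a triple bond drawn between them. N5 has two ring neighbours in the reactant, C7 and N9, and on the product side it has N9 alone.

The other is the nitrile imine `C[N-:3][N+:1]#[C:7]c1ccc([Si](C)(C)C)o1`. In it, C7 has a triple bond to N1, which bears a positive formal charge. N3 bears a negative formal charge. It has three neighbours in the reactant, namely N9, N1 and the methyl carbon, and two in the nitrile imine, namely N1 and the methyl carbon.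

The comparison is of electronic energies in the gas phase; both levels are run on one set of geometries, from B3LYP-D3(BJ)/def2-SVP; a reaction energy is the difference between the separate, relaxed molecules of the two sides. This step's reaction energy is 24.3 kcal/mol at B3LYP-D3(BJ)/def2-SVP and 17.2 kcal/mol at B3LYP-D3(BJ)/def2-TZVP: the reaction energy shifts by -7.1 kcal/mol. For this class (274 counted steps), the shift has its median at -7.1 kcal/mol; -7.6 kcal/mol to -6.4 kcal/mol holds eight of ten; among those counted, this step lies inside that span. Given a further step of the class, take 7.1 kcal/mol off the value at B3LYP-D3(BJ)/def2-SVP, and the result estimates that step's reaction energy at B3LYP-D3(BJ)/def2-TZVP, allowing 0.7 kcal/mol (how far that span reaches from its median); such a margin covers the move from one level to the other and says nothing of the error left at the second. On this step 24.3 kcal/mol less 7.1 kcal/mol gives 17.2 kcal/mol, which is the value computed at B3LYP-D3(BJ)/def2-TZVP to the tenth.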